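`COc1ccc([N@@+:5](C)([CH2:1][C:9]#[CH:7])[O-:2])cc1>>COc1ccc([N:5](C)[O:2][CH:7]=[C:9]=[CH2:1])cc1`

`C[N@+:5](c1ccco1)([CH2:1][C:9]#[CH:7])[O-:2]>>C[N:5](c1ccco1)[O:2][CH:7]=[C:9]=[CH2:1]`

Taken from left to right as drawn, each of the two reactions is a [2,3] shift of propargylamine N-oxides to O-allenyl hydroxylamines.

The 4-methoxyphenyl member and the 2-furyl member differ in one group, the ring bonded to N5: a 4-methoxyphenyl group in the one, a 2-furyl group in the other. On the left-hand side of each reaction stands a molecule with a formal positive charge on N5 and a formal negative charge on O2. N5 also carries a three-carbon chain: C1, a methylene carbon, is bonded to N5, and C9 and C7 at the other end of the chain share a triple bond. On the right-hand side stands an uncharged molecule in which C7, C9 and C1 form an allene, bonded through C7 to O2. In both reactions C7-O2 is the new bond and C1-N5 is lost. C9-C1 rises to a double bond, and C7-C9 drops from a triple to a double bond. On both sides the changed group sits directly on N5, one of the atoms whose bonds change, and next to O2. Its methoxy group stands on the ring carbon opposite the one bonded to N5. In the 2-furyl member the ring oxygen is next to the ring carbon bonded to N5.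

The structures of reactants and products were optimised once, in the gas phase, and both media use them; neither the kind of energy nor the level changes: each number is an electronic reaction energy at B3LYP-D3(BJ)/def2-SVP; reaction energies are ranked with their signs, the more negative being the lower, and not ranked at 1.0 kcal/mol or less apart; one definition serves both members: right-hand side less left-hand side, taken between the reactant and the product, each at its lowest located minimum.

The 4-methoxyphenyl member's reaction energy in the gas phase amounts to -23.7 kcal/mol, the 2-furyl member's to -27.4 kcal/mol, so that the 2-furyl member lies 3.7 kcal/mol lower.

In a conductor-like polarizable continuum model of toluene, -20.6 kcal/mol is computed as the reaction energy of the 4-methoxyphenyl member, -23.8 kcal/mol as that of the 2-furyl member, so that the 2-furyl member lies 3.2 kcal/mol lower.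

Run the 2-furyl member's reaction forwards and the 4-methoxyphenyl member's backwards, on paper: the energy of that exchange is the 2-furyl member's reaction energy less the 4-methoxyphenyl member's.

The shifts from the gas phase to the conductor-like model of toluene are +3.1 kcal/mol (the 4-methoxyphenyl member) and +3.6 kcal/mol (the 2-furyl member): the difference goes from -3.7 kcal/mol to -3.2 kcal/mol, a change of 0.5 kcal/mol.

For this class the count runs over 46 pairs, which draw on 36 reactions: this change of medium shifts a reaction energy by 3.6 kcal/mol and the difference within a pair by 0.2 kcal/mol, median sizes; in eight pairs out of ten the difference changes by at most 0.5 kcal/mol; ranking is possible in the gas phase for 25 pairs: in the conductor-like model of toluene the ranking comes out the same in 23, opposite in none, too close to call in 2; this pair is one of the pairs counted for the class.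

Given a further pair from this class, estimate the difference in the conductor-like model of toluene by the one in the gas phase; eight times out of ten the two lie within 0.5 kcal/mol; the ranking is kept in 23 of 25 ranked pairs; for a single reaction energy the median shift is 3.6 kcal/mol: at least twice a difference's 0.2 kcal/mol; the accuracy of the continuum model is not what these counts test.

This pair's own difference changes by 0.5 kcal/mol between the two settings, within the rule's 0.5 kcal/mol; the ranking is the same both times: the 2-furyl member lies lower in the gas phase and in the conductor-like model of toluene.

How often such an estimate holds was counted on some computed cases of the class; for further cases it may hold less often.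

The gas-phase reaction energies are better taken from ωB97M-V/def2-TZVP, which on the same geometries gives -16.5 kcal/mol for the 4-methoxyphenyl member and -20.2 kcal/mol for the 2-furyl member.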